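`[H]/N=[C:2](\[CH:1]=[C:5](C)C)[NH:3]C`

The bonds to be made and broken are named by the labels on N3, C5, C1 and C2 in `[H]/N=[C:2](\[CH:1]=[C:5](C)C)[NH:3]C>>[H]/N=[C:2]1\[CH-:1][C:5](C)(C)[N@H+:3]1C`. What changes in this step is this: a carbon-nitrogen bond forms and a carbon-carbon double bond becomes a single bond; the class of this step holds steps that start from one molecule, taken from a public data set and computed anew, that share one pattern of such changes with it. The class takes in which changing bonds share an atom and leaves out all else in a structure; in size the members go up to 10 non-hydrogen atoms. The new bond is N3-C5, and C1-C5 drops to a single bond in the same step. The reactant is a single open-chain molecule with no formal charge. Its carbon C2 has three neighbours: C1, N3 and an imine nitrogen that carries one hydrogen and is drawn double-bonded to C2. N3 is an amine nitrogen with one hydrogen and one methyl group. C1 bears one hydrogen and is drawn double-bonded to C5, and C5 bears two methyl groups. N3 and C5 are linked only through C2 and C1. The product contains a four-membered ring of N3, C2, C1 and C5, closed by the new bond. N3 now has four bonds, to C2, C5, its methyl group and its hydrogen; it carries a formal positive charge and is drawn as a stereocentre. C1, with its one hydrogen, carries a formal negative charge. C5 is now bonded to N3, C1 and both methyl groups.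

Both barriers are electronic energies in the gas phase, counted from the minimum at the reactant end of the path, on geometries from B3LYP-D3(BJ)/def2-SVP. This step's barrier is 59.2 kcal/mol at M06-2X/def2-TZVP and 57.9 kcal/mol at ωB97M-V/def2-TZVP: it moves by -1.3 kcal/mol. Its class, 96 steps computed alike, has a median of -1.2 kcal/mol for that change, with eight of ten from -2.0 kcal/mol to 0.0 kcal/mol: this step lies inside that span. Add the class's median to a barrier at M06-2X/def2-TZVP: in eight of ten or more of these steps the sum lay within 1.2 kcal/mol of the barrier at ωB97M-V/def2-TZVP; on a next step of the class allow for as much. Taken as it is, this step's barrier at M06-2X/def2-TZVP misses the one at ωB97M-V/def2-TZVP by 1.3 kcal/mol; the class's median added gives a sum of 58.0 kcal/mol, 0.1 kcal/mol away: within the allowance. This step belongs to the 96 steps counted.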